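As drawn, each reacting atom of this pair can be described by the groups it carries. In the ketene `C[C:5](F)=[C:8]=O`, methylfluoroketene, C5 bears a methyl group and a fluorine atom and is doubly bonded to C8. C8 carries no substituent of its own, and its second double bond goes to an oxygen atom without a label. In the aldehyde `CC(C)[CH:3]=[O:4]`, isobutyraldehyde, C3 bears one hydrogen atom and an isopropyl group and is doubly bonded to O4. The branching carbon of the isopropyl group stands directly next to C3, with two methyl groups on it.

The reaction joins the two molecules at these four atoms, and every atom of both reactants stands in the product. C5-C3 forms between the substituted ketene carbon and the aldehyde carbon. C8-O4 forms between the central ketene carbon and the aldehyde oxygen. C5-C8 drops to a single bond, and C3-O4 drops to a single bond. The double bond from C8 to the unlabelled oxygen stands in the product as it stands in the ketene.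

The product `CC(C)[C@H:3]1[O:4][C:8](=O)[C@@:5]1(C)F` contains a ring of four atoms, which runs from C3 to C5, on to C8, on to O4 and back to C3. The methyl group and the fluorine atom remain on C5, which now has four single bonds: to C3, to C8, to the methyl carbon and to fluorine. The isopropyl group and the hydrogen atom remain on C3, which is bonded to O4 in the ring. C8 now carries both the ring oxygen O4 and the carbonyl oxygen outside the ring. C3 and C5 are neighbours in the ring, and each is a stereocentre with the configuration drawn.

For this reaction's class there is a card, counted over 32 reactions that we computed ourselves; as drawn, each is a [2+2] cycloaddition of a ketene with a carbonyl compound to a beta-lactone, and each has a path that joins its two ends; all of them pair a disubstituted ketene with an aliphatic aldehyde, and vary in the second group, beside methyl, on the ketene's end carbon and in the group on the aldehyde's carbonyl carbon. At ωB97M-V/def2-TZVP//B3LYP-D3(BJ)/def2-SVP in the gas phase, all energies are electronic; a barrier counts from the separated molecules. The card's barriers have a median of 22.8 kcal/mol; eight of ten lie between 16.3 kcal/mol and 26.7 kcal/mol. With each member left out in turn, the median of the others misses its barrier by 3.5 kcal/mol on the mean and comes within two kcal/mol for 25% of them. For this reaction the estimate, the median of the other members, is 22.9 kcal/mol. The barrier from the calculation itself is 18.1 kcal/mol. That lies inside the span of the card's middle eight tenths. The estimate missed by 4.8 kcal/mol, too high; that is larger than the card's mean error of 3.5 kcal/mol. At the saddle point, C5-C3: between 2.13 Å and 2.56 Å in eight of ten of the card's reactions, 2.35 Å by the card's estimate, 2.57 Å in the calculation; C8-O4: between 1.66 Å and 2.14 Å in eight of ten of the card's reactions, 1.85 Å by the card's estimate, 1.56 Å in the calculation. As judged by how far its bonds have changed, the saddle point is central.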